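Three groups stand at or beside the reacting atoms of `C[Si](C)(C)C[C:7]([C-:2](C#N)[N+:9](C)=[CH2:6])=[O:4]>>C[Si](C)(C)C[C:7]1=[C:2](C#N)[N:9](C)[CH2:6][O:4]1`: a methyl group on N9, a cyano group on C2 and a trimethylsilylmethyl group on C7. As drawn, from left to right, this step is a ring closure of an acyl azomethine ylide to a 4-oxazoline. In the reactant the formal charges stand on neighbouring atoms, a negative one on C2 and a positive one on N9. N9 carries a double bond to C6, a methylene end with two hydrogens and no further substituent. C2 is joined by a single bond to C7, the carbon of a ketone whose oxygen is O4. The chain O4, C7, C2, N9, C6 has two open ends, and these are the atoms that bond: C6-O4 forms, and a five-membered ring closes. The product is a neutral molecule, with no formal charge on any atom. C7-O4 drops to a single bond, and O4 becomes a ring oxygen. C2-C7 rises to a double bond, which places the cyano group and the trimethylsilylmethyl group on the two ends of the ring alkene. N9-C6 drops to a single bond, and N9 is now a neutral ring nitrogen bearing its methyl group. A barrier is counted from the reactant at its lowest located minimum; the barriers told here are electronic energies, all at B3LYP-D3(BJ)/def2-SVP; a solvent model enters by single points alone, on the geometries optimised in the gas phase. The barrier of this step is 9.1 kcal/mol in the gas phase, 9.5 kcal/mol in a conductor-like polarizable continuum model of acetonitrile; the shift with the change of medium is +0.4 kcal/mol. Across the 43 steps counted in this class, the barrier shifts by a median of +1.2 kcal/mol, in eight of ten steps by +0.4 kcal/mol to +2.0 kcal/mol; this step, itself counted, lies at the lower edge of that span. If a further step of this class is in question, its barrier in the gas phase plus 1.2 kcal/mol stands for the one in the conductor-like model of acetonitrile, the margin being 0.8 kcal/mol, the farthest that the span runs from its median; such a margin leaves the continuum model's own error aside; the margin of this class is larger than half of its median shift (0.8 kcal/mol against 1.2 kcal/mol): in eight of ten counted steps the barrier shifts the same way, by +0.4 kcal/mol at one end and +2.0 kcal/mol at the other. On the present step 9.1 kcal/mol plus 1.2 kcal/mol comes out at 10.3 kcal/mol, beside 9.5 kcal/mol computed in the conductor-like model of acetonitrile, so that 0.8 kcal/mol lies between the two, inside the margin; had nothing been added, only 0.4 kcal/mol would lie between the two: this step is served better without the rule.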